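Exam question: for the step `Br[c:5]1nc[cH:7][n:4][n:9]1.COc1ccc(C[C:3]#[CH:8])cc1>>COc1ccc(C[c:3]2[cH:7]cn[c:5](Br)[cH:8]2)cc1.[N:4]#[N:9]`, which bonds change, how far has each change come at the transition state, and how high is the barrier?

Two bonds have to form, C5-C8 and C7-C3, and two have to break, C5-N9 and N4-C7. Partner A is `Br[c:5]1nc[cH:7][n:4][n:9]1`, which bears N4, C5, C7 and N9, and partner B is `[CH:8]#[C:3]Cc1ccc(OC)cc1`, which bears C3 and C8. The six-membered ring of partner A holds three nitrogens. Bromine sits on C5, which is bonded to N9, and hydrogen sits on C7, which is bonded to N4. N4 and N9 are bonded to each other and leave as dinitrogen. In partner B the triple bond joins C8, which carries hydrogen, to C3, which carries the methylene group leading to the methoxy-bearing benzene ring. The drawn product keeps bromine on C5 and the methylene group on C3, in a new six-membered ring with one nitrogen. The step drawn here, read from left to right, is a Diels-Alder reaction of a triazine or pyridazine with an alkyne in which dinitrogen leaves in the same kinetic step. From the saddle point the path followed at this level leads down to the aromatic ring and dinitrogen; at the bicyclic adduct's geometry, far below the saddle point, it crosses a nearly flat shelf, falling only a little, without stopping at a minimum: on this path cycloaddition and loss of dinitrogen are one step.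

Do the two new bonds form in step, or does one run ahead? How far have the two breaking ring bonds gone by the saddle point? Which partner gives electrons, and what does it cost to bend each one into shape?

By bond order is meant the Wiberg bond order in the IAO basis, by charge the IAO charge, at B3LYP-D3(BJ)/def2-SVP. The two ring bonds start out with C5-N9 measuring 1.33 Å at the reactant end of the path and N4-C7 measuring 1.33 Å. The optimised saddle point has lengths of 2.14 Å for C5-C8 and 2.17 Å for C7-C3 and 1.38 Å for C5-N9 and 1.38 Å for N4-C7 at the transition state. The path closes with C5-C8 measuring 1.40 Å at the product end of the path and C7-C3 measuring 1.40 Å. Along the path C5-C8 and C7-C3 change together, and at the transition state, C5-C8 and C7-C3 are about equally far along. In numbers, C5-C8 stands at 27% of its change in bond order at the transition state, and C7-C3 stands at 25% of its change in bond order. For the ring bonds, C5-N9 stands at 17% of its change in bond order, and N4-C7 stands at 16% of its change in bond order. Along the path C5-C8 changes before C5-N9, and along the path C7-C3 changes before N4-C7. The four forming and breaking bonds have made 21% of their change in bond order on average at the transition state, and the transition state is early. The path runs in two stages through a single transition state, with no minimum between them.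

Now the flow of electrons. Partner B has given up 0.10 e of charge at the transition state, and partner A has taken up 0.10 e of charge at the transition state. On the orbital side, the gap from the HOMO of partner B to the LUMO of partner A at B3LYP-D3(BJ)/def2-SVP, 3.4 eV, is smaller than the gap from the HOMO of partner A to the LUMO of partner B at B3LYP-D3(BJ)/def2-SVP, 6.7 eV.

Here the level is ωB97M-V/def2-TZVP//B3LYP-D3(BJ)/def2-SVP in the gas phase, energies are told in enthalpy and a barrier is measured from the separated molecules, save where something else is named. For the cost of bending, the calculation finds that the electronic distortion energy of partner B at B3LYP-D3(BJ)/def2-SVP in the gas phase, 13.0 kcal/mol, is smaller than that of partner A, 23.5 kcal/mol. Set against that stands an electronic interaction energy of -19.3 kcal/mol between the two distorted partners at the transition state at B3LYP-D3(BJ)/def2-SVP in the gas phase.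

How high is the climb? The calculation gives a barrier that comes to 21.0 kcal/mol in enthalpy above the separated molecules at ωB97M-V/def2-TZVP//B3LYP-D3(BJ)/def2-SVP in the gas phase. And where does the step end? The two sides are separated by a -103.2 kcal/mol reaction energy in enthalpy between the separate, relaxed molecules of the two sides at ωB97M-V/def2-TZVP//B3LYP-D3(BJ)/def2-SVP in the gas phase.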